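Let us start with what stands on the board: `C[N:1]=[N+:5]=[N-:4].Fc1ccc(C[C:3]#[CH:7])cc1>>C[n:1]1[n:5][n:4][c:3](Cc2ccc(F)cc2)[cH:7]1`. A methyl group sits on N1 at one end of the azide chain, which runs N1, N5, N4, with a formal positive charge on N5 and a formal negative charge on N4. The alkyne has a triple bond between C7 and C3. C7 bears only its hydrogen, and C3 bears a methylene group that leads to a fluorinated benzene ring.

As drawn, from left to right, this step is a 1,3-dipolar cycloaddition of an azide to an alkyne.

Two bonds form, N1-C7 and N4-C3. The new ring runs N1, N5, N4, C3, C7 and back to N1, so the methyl-bearing nitrogen ends up beside the hydrogen-bearing carbon.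

What should such a pair do on its own? The forecaster reasoned that neither partner would count as activated. The forecaster judged the fluorobenzyl substituent a weakly inductive alkyl group. It thought the methyl on the azide an ordinary alkyl group. It reasoned that the azide would have to bend and both partners would have to distort before the new bonds develop. The forecaster expected a barrier with no real help from the substituents. For the overall change, the forecaster reasoned that two strong sigma bonds would replace weaker pi bonds. It expected a strongly downhill step.

Now we need a common footing for the numbers. The setting, unless another is named: electronic energy, ωB97M-V/def2-TZVP//B3LYP-D3(BJ)/def2-SVP, the gas phase, with a barrier measured from the separated molecules.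

How high is the saddle point? The calculation arrives at a 20.1 kcal/mol barrier above the separated molecules, in electronic energy at ωB97M-V/def2-TZVP//B3LYP-D3(BJ)/def2-SVP in the gas phase. The blind forecast of 26.0 kcal/mol for the barrier in electronic energy above the separated molecules at ωB97M-V/def2-TZVP//B3LYP-D3(BJ)/def2-SVP in the gas phase lies 5.9 kcal/mol over the calculated value.

What do other levels make of the same structures? Side by side, one set of structures, the saddle point and the minima on both sides as optimised at B3LYP-D3(BJ)/def2-SVP, gives a barrier in electronic energy above the separated molecules in the gas phase of 14.4 kcal/mol at B3LYP-D3(BJ)/def2-SVP, 18.5 kcal/mol at B3LYP/6-31G(d), 13.5 kcal/mol at B3LYP-D3(BJ)/6-31G(d), 18.1 kcal/mol at B3LYP-D3(BJ)/def2-TZVP and 20.1 kcal/mol at ωB97M-V/def2-TZVP. We can also set each level against the one that made the geometries. First on our list, set against B3LYP-D3(BJ)/def2-SVP, B3LYP/6-31G(d)//B3LYP-D3(BJ)/def2-SVP raises the barrier, counted from the separated molecules, by 4.1 kcal/mol; both barriers are in electronic energy in the gas phase. Next, set against B3LYP-D3(BJ)/def2-SVP, B3LYP-D3(BJ)/6-31G(d)//B3LYP-D3(BJ)/def2-SVP moves the barrier, counted from the separated molecules, by 0.9 kcal/mol: the two values count as about the same; both barriers are in electronic energy in the gas phase. Then set against B3LYP-D3(BJ)/def2-SVP, B3LYP-D3(BJ)/def2-TZVP//B3LYP-D3(BJ)/def2-SVP raises the barrier, counted from the separated molecules, by 3.7 kcal/mol; both barriers are in electronic energy in the gas phase.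

Four more entries go on the board. In the first of them, going from the gas phase to a conductor-like polarizable continuum model of acetonitrile at B3LYP-D3(BJ)/def2-SVP, in electronic energy, raises the barrier, counted from the separated molecules, by 1.9 kcal/mol. In the second, going from the gas phase to the SMD (solvation model based on density) continuum model of acetonitrile at B3LYP-D3(BJ)/def2-SVP, in electronic energy, moves the barrier, counted from the separated molecules, by 0.7 kcal/mol: the two values count as about the same. In the third, going from the gas phase to a conductor-like polarizable continuum model of toluene at B3LYP-D3(BJ)/def2-SVP, in electronic energy, raises the barrier, counted from the separated molecules, by 1.1 kcal/mol. In the fourth, going from the gas phase to the SMD (solvation model based on density) continuum model of toluene at B3LYP-D3(BJ)/def2-SVP, in electronic energy, moves the barrier, counted from the separated molecules, by 0.3 kcal/mol: the two values count as about the same.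

Where does the step lead? The step comes out with a reaction energy that comes to -76.0 kcal/mol between the separate, relaxed molecules of the two sides, in electronic energy at ωB97M-V/def2-TZVP//B3LYP-D3(BJ)/def2-SVP in the gas phase. The blind forecast of -60.0 kcal/mol for the reaction energy in electronic energy between the separate, relaxed molecules of the two sides at ωB97M-V/def2-TZVP//B3LYP-D3(BJ)/def2-SVP in the gas phase lies 16.0 kcal/mol over the calculated value. The path closes with a reaction energy that comes to -73.2 kcal/mol between the minima at the two ends of the path, in electronic energy at ωB97M-V/def2-TZVP//B3LYP-D3(BJ)/def2-SVP in the gas phase. We also have a reaction energy that comes to -71.5 kcal/mol between the minima at the two ends of the path, in electronic energy at B3LYP-D3(BJ)/def2-SVP in the gas phase.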